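As drawn, the reactant `[H]/N=[C:9]1/[N:4]=[CH:8]C[C:2]1=C` is a five-membered ring. C9 carries an exocyclic imine group with one hydrogen on its nitrogen, and it is bonded within the ring to N4 on one side and to C2 on the other. C2 bears an exocyclic methylene group. N4 is joined by a double bond to C8, a carbon with one hydrogen, and a ring methylene group links C8 to C2. The product `C=[C:2]1C[CH:8]1[N:4]=[C:9]=N` holds a three-membered carbon ring made of C2, C8 and that methylene group, with the exocyclic methylene group still on C2. C8 now carries N4, which opens a cumulated chain through C9 to the outer nitrogen.

Four bonds are involved. C2-C8 forms. C9-C2 breaks. C9-N4 rises to a double bond. C8-N4 drops to a single bond. At the transition state the reacting atoms C2, C8, N4 and C9 form a ring of four atoms.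

From the structures alone, the forecaster reasoned that the step amounts to a shift of C2 across the imine unit within a small ring. It reasoned that such a shift should have no easy route through one smooth motion. The forecaster argued that the methylene group on C2 would leave an allyl-like fragment as the bond to C9 stretches (a mistake, since C2 is itself an alkene carbon and the fragment would be vinyl-like), and that the two nitrogen atoms around C9 would help the departing carbon. Both effects were expected to ease the loss of the old bond but not the closure of the small ring. The forecaster therefore expected C9-C2 to change before C2-C8, with the path running in two stages through a single saddle point. It judged that the product would be costly to make, so that the transition state should be late. The forecaster also expected a barrier above that of ordinary pericyclic shifts.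

The path itself can now be followed from the reactant end. On conventions, what follows is electronic energy at B3LYP-D3(BJ)/def2-SVP in the gas phase wherever nothing else is named, with each barrier counted from the minimum at the reactant end of the path, and bond orders are Wiberg bond orders in the IAO basis. The pair to watch is the old bond from C2 to C9 and the new contact from C2 to C8. In the calculation, 25% into the stretch of the path in which the bonds change, the electronic energy at B3LYP-D3(BJ)/def2-SVP in the gas phase stands at 54.7 kcal/mol above the minimum at the reactant end of the path; C2-C8 is 1.96 Å long (bond order 0.14), C9-C2 is 1.69 Å long (0.86).

Next to be examined is the same pair of distances at the top of the profile. There, 61% into that stretch the energy stands at 86.2 kcal/mol; C2-C8 is 1.73 Å long (bond order 0.57), C9-C2 is 1.93 Å long (0.46). This point is the saddle, and the profile accordingly shows a barrier in electronic energy above the minimum at the reactant end of the path at B3LYP-D3(BJ)/def2-SVP in the gas phase that comes to 86.2 kcal/mol. A single-point energy on the same geometry yields a barrier in electronic energy above the minimum at the reactant end of the path at ωB97M-V/def2-TZVP//B3LYP-D3(BJ)/def2-SVP in the gas phase that comes to 88.1 kcal/mol. In terms of height, the blind forecast of 46.0 kcal/mol for the barrier in electronic energy above the minimum at the reactant end of the path at B3LYP-D3(BJ)/def2-SVP in the gas phase lies 40.2 kcal/mol under the calculated value.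

What remains is the character of the path. The blind forecast that the transition state would be late does not hold: judged by how far the bond changes have come, the transition state is central. Regarding the number of phases, the forecast that the path would run in two stages does not hold: along the path the bonds change in one stage. As to the sequence of the two carbon-carbon bonds, the forecast that C9-C2 would change before C2-C8 along the path stays open: the calculation does not settle it.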